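Look at what the forecaster had in front of it, and at what it lacked. It had the structures, the bonds that change, the level and the medium; it had no number of the calculation. You start from the same place, with the step as drawn: `CCC[C:7]#[N+:4][S-:1].O=C[CH:3]=[CH2:8]>>CCC[C:7]1=[N:4][S:1][CH2:8][C@H:3]1C=O`.

As drawn, from left to right, this step is a 1,3-dipolar cycloaddition of a nitrile sulfide to an alkene.

Partner A is `CCC[C:7]#[N+:4][S-:1]`, which bears S1, N4 and C7, and partner B is `[CH2:8]=[CH:3]C=O`, which bears C3 and C8.

Read the atoms off, one by one. In partner A, C7 carries the propyl chain and a triple bond to N4, and N4 carries S1, with a formal plus on N4 and a formal minus on S1. In partner B, C3 carries the aldehyde group and a double bond to C8, the methylene end. The product `CCC[C:7]1=[N:4][S:1][CH2:8][C@H:3]1C=O` holds a five-membered ring. Which bonds must change? C7-C3 forms, S1-C8 forms, C7-N4 drops to a double bond, and C3-C8 drops to a single bond.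

What should you expect from these structures alone? The forecaster reasoned that the aldehyde group on C3 would make C8 the electrophilic end of the alkene. It reasoned that S1 would carry the nucleophilic character of partner A. The forecaster thought that bonds to sulfur would run long, so S1-C8 should stay the longer distance at the transition state. It expected both forming bonds to remain stretched there, well short of their final lengths. It expected a strongly exergonic ring closure, and it concluded that the transition state would be early. And the barrier? The forecaster reasoned that counting from the complex would leave part of the cost of ordering the two partners already paid, and it guessed a figure on that footing.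

Now turn to the calculation. The path has a single stage. Where do the two forming bonds stand at the saddle point? Take C7-C3. The optimised structure has C7-C3 measuring 2.31 Å at the transition state. The forecast of 2.30 Å for C7-C3 is 0.01 Å shorter than the calculated value and counts as a hit.

Move to the sulfur end of partner A, where the saddle point shows S1-C8 measuring 2.49 Å. The forecast of 2.45 Å for S1-C8 is 0.04 Å shorter than the calculated value and counts as a hit. What do the same two bonds measure in the ring? There you meet C7-C3 measuring 1.54 Å at the product end of the path and S1-C8 measuring 1.86 Å.

How far have the bonds come? The bond orders are of Wiberg's kind, in the IAO basis and the charges are IAO charges, at B3LYP-D3(BJ)/def2-SVP. The saddle point carries a C7-C3 bond order of 0.24 at the transition state and an S1-C8 bond order of 0.40. Beside them stand a C7-N4 bond order of 2.22 and a C3-C8 bond order of 1.50. Counted as change, C7-C3 has made 25% of its change in bond order, and S1-C8 has made 38% of its change in bond order. The two forming bonds have made 31% of their change in bond order on average, and the calculation assigns a synchronicity of 0.80 at the transition state. The blind forecast that the transition state would be early holds: this is an early transition state.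

Now the frontier orbitals of the two partners. Partner A places the HOMO of partner A at -5.7 eV at B3LYP-D3(BJ)/def2-SVP and the LUMO of partner A at -0.2 eV at B3LYP-D3(BJ)/def2-SVP. Partner B places the HOMO of partner B at -7.1 eV at B3LYP-D3(BJ)/def2-SVP and the LUMO of partner B at -2.0 eV at B3LYP-D3(BJ)/def2-SVP. Which pairing has the narrower gap? The gap from the HOMO of partner B to the LUMO of partner A at B3LYP-D3(BJ)/def2-SVP, 6.9 eV, is larger than the gap from the HOMO of partner A to the LUMO of partner B at B3LYP-D3(BJ)/def2-SVP, 3.7 eV.

What remains is the energy. Energies are given in free energy (low modes after Grimme, 1 atm) at ωB97M-V/def2-TZVP//B3LYP-D3(BJ)/def2-SVP in the gas phase, unless something else is named, and a barrier is counted from the complex of the two partners. Over the full step you get a reaction energy of -34.8 kcal/mol in free energy (low modes after Grimme, 1 atm) between the minima at the two ends of the path at ωB97M-V/def2-TZVP//B3LYP-D3(BJ)/def2-SVP in the gas phase. And how high is the climb to the saddle point? In the calculation, on the geometries optimised at B3LYP-D3(BJ)/def2-SVP, the saddle point's and those of the minima on both sides, the barrier in free energy (low modes after Grimme, 1 atm) above the complex of the two partners in the gas phase comes to 9.7 kcal/mol at B3LYP-D3(BJ)/def2-SVP, 9.8 kcal/mol at B3LYP-D3(BJ)/6-31G(d), 11.8 kcal/mol at M06-2X/6-31G(d), 7.6 kcal/mol at PBE0-D3(BJ)/def2-SVP and 11.3 kcal/mol at ωB97M-V/def2-TZVP. The blind forecast of 17.0 kcal/mol for the barrier in free energy (low modes after Grimme, 1 atm) above the complex of the two partners at ωB97M-V/def2-TZVP//B3LYP-D3(BJ)/def2-SVP in the gas phase lies 5.7 kcal/mol over the calculated value.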